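`[CH:8]#[N+:7][O-:9].c1coc([CH:4]=[O:5])n1`

The bonds to be made, C8-O5 and O9-C4, are read from the reaction as drawn: `[CH:8]#[N+:7][O-:9].c1coc([CH:4]=[O:5])n1>>c1coc([C@H:4]2[O:9][N:7]=[CH:8][O:5]2)n1`. The step drawn here, read from left to right, is a 1,3-dipolar cycloaddition of a nitrile oxide to a carbonyl group. On the left stand two molecules. The nitrile oxide is a chain of three heavy atoms, C8, N7 and O9: C8 carries one hydrogen and a triple bond to N7, N7 carries a formal positive charge and a single bond to O9, and O9 carries a formal negative charge. The second molecule is an aldehyde: C4 carries one hydrogen, a double bond to O5, and an oxazole ring, attached at the ring carbon that lies between the ring oxygen and the ring nitrogen. On the right stands one molecule, a five-membered ring of two oxygen atoms, one nitrogen atom and two carbon atoms, with the oxazole ring as its substituent and with no formal charges. The new bond C8-O5 joins the nitrile oxide carbon to the carbonyl oxygen, and the new bond O9-C4 joins the nitrile oxide oxygen to the carbonyl carbon. No pair of atoms bonded on the left is unbonded on the right. C8-N7 stands as a double bond on the right, and O5-C4 drops to a single bond. C4 is a stereocentre in the product, drawn as one enantiomer. The energies are electronic, in the gas phase; by reaction energy is meant the difference between the separate, relaxed molecules of the two sides; the geometries come from B3LYP-D3(BJ)/def2-SVP and stay the same at both levels. For this step the calculation gives a reaction energy of -28.9 kcal/mol at B3LYP-D3(BJ)/def2-SVP and of -37.1 kcal/mol at ωB97M-V/def2-TZVP; that is a shift of -8.2 kcal/mol. For this class (73 counted steps), the shift has its median at -7.9 kcal/mol; -9.0 kcal/mol to -6.8 kcal/mol holds eight of ten; this step, one of those counted, lies inside that span. Given a further step of the class, the class's rule gives that step's reaction energy at ωB97M-V/def2-TZVP as the one at B3LYP-D3(BJ)/def2-SVP less 7.9 kcal/mol, with a margin of 1.1 kcal/mol (how far that span reaches from its median); the margin tells how well the one level can stand in for the other in this class, not how accurate either is. Applied to this step, the rule turns -28.9 kcal/mol into -36.8 kcal/mol (less 7.9 kcal/mol); the value computed at ωB97M-V/def2-TZVP is -37.1 kcal/mol, a gap of 0.3 kcal/mol, inside the margin.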